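One group changes, and I fix that before anything else. The 4-methoxyphenyl member reacts as `COc1cc[c:7](-[c:5]2[n:9][o:2][c:4](=O)[o:8]2)cc1>>COc1cc[c:7]([N:9]=[C:5]=[O:8])cc1.O=[C:4]=[O:2]`. The 2-fluorophenyl member starts from `O=[c:4]1[o:2][n:9][c:5](-[c:7]2ccccc2F)[o:8]1`. Same ring, same reacting atoms, a different aryl group on C5.

Where does that group sit? Directly on a reacting atom. Its ring carbon C7 is bonded to C5, C7-C5 breaks, and C7-N9 forms. So the group's own carbon moves from C5 to N9. N9-O2 breaks and C4-O8 breaks as well. C4 and O2 leave as carbon dioxide, and C5 and O8 stay on N9.

Three things are open. What does the swap do to the barrier? What does it do to the four bonds at the transition state? Where does the step end?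

I take the barrier now. Energies are given in electronic energy at ωB97M-V/def2-TZVP//B3LYP-D3(BJ)/def2-SVP in the gas phase, unless something else is named, and a barrier is counted from the reactant at its lowest located minimum. For the swap on C5, going from the 4-methoxyphenyl member to the 2-fluorophenyl member lowers the barrier in electronic energy above the reactant at its lowest located minimum at ωB97M-V/def2-TZVP//B3LYP-D3(BJ)/def2-SVP in the gas phase by 1.6 kcal/mol, from 44.8 kcal/mol to 43.2 kcal/mol.

On to the transition states. By bond order is meant the Wiberg bond order in the IAO basis, at B3LYP-D3(BJ)/def2-SVP. I start at C7, the group's own carbon. How do its two bonds stand in the 4-methoxyphenyl member? At the transition state of the 4-methoxyphenyl member, C7-C5 and C7-N9 are about equally far along.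

Next I put N9-O2 beside them. N9-O2 is further along than C7-N9 at the transition state of the 4-methoxyphenyl member, and at the transition state of the 4-methoxyphenyl member, N9-O2 is further along than C7-C5. I ask it again for the 2-fluorophenyl member: at the transition state of the 2-fluorophenyl member, C7-N9 is less advanced than N9-O2, and at the transition state of the 2-fluorophenyl member, C7-C5 is less advanced than N9-O2.

Then C4-O8, the other ring bond that breaks. In the 4-methoxyphenyl member, C4-O8 is further along than C7-N9 at the transition state of the 4-methoxyphenyl member, and C4-O8 is further along than C7-C5 at the transition state of the 4-methoxyphenyl member. For the 2-fluorophenyl member, at the transition state of the 2-fluorophenyl member, C4-O8 is further along than C7-N9, and at the transition state of the 2-fluorophenyl member, C4-O8 is further along than C7-C5.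

How does C4-O8 compare between the two? The share of its change in bond order that C4-O8 has made at the transition state of the 4-methoxyphenyl member, 72%, is smaller than that at the transition state of the 2-fluorophenyl member, 78%. And the remaining measures of progress? The two members are about the same in the mean share of their change in bond order that the four forming and breaking bonds have made, the share of its change in bond order that C7-N9 has made, the share of its change in bond order that C7-C5 has made, the share of its change in bond order that N9-O2 has made and the synchronicity, all at the transition state. I place the saddle points on the path next: the transition state is central in both members.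

Now where the step ends. The reaction energy in electronic energy between the separate, relaxed molecules of the two sides at ωB97M-V/def2-TZVP//B3LYP-D3(BJ)/def2-SVP in the gas phase for the 2-fluorophenyl member, -40.8 kcal/mol, is lower than that for the 4-methoxyphenyl member, -35.9 kcal/mol.

Last I check the barrier on the level that made the geometries. The barrier in electronic energy above the reactant at its lowest located minimum at B3LYP-D3(BJ)/def2-SVP in the gas phase for the 4-methoxyphenyl member, 41.5 kcal/mol, is higher than that for the 2-fluorophenyl member, 40.4 kcal/mol.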